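What could the forecaster see? Two structures and the bonds that change between them. What lay out of its sight? Every number of the calculation: how high the step climbs, how long the changing bonds are at the top, and how far each of them has come by then.

The drawing comes first: `c1ccc([C:5]#[C:7][CH2:8][O:4][S:2]c2ccccc2)cc1>>c1ccc([C:5](=[C:7]=[CH2:8])[S@:2](c2ccccc2)=[O:4])cc1`.

The step drawn here, read from left to right, is a [2,3]-sigmatropic rearrangement of a propargylic sulfenate to an allenyl sulfoxide.

What can be read off the structures? The reactant is a chain. A phenyl ring stands on C5, the triple bond joins C5 to C7, and C7 carries the methylene carbon C8. Then come O4 and S2, and S2 bears a second phenyl ring. C5-S2 forms and C8-O4 breaks. The reacting atoms C5, C7, C8, O4 and S2 form a ring of five atoms at the transition state. In the product, C5 carries both its phenyl ring and the sulfur, the chain C5, C7, C8 is drawn as an allene, and S2 is doubly bonded to O4.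

The forecaster pictured one cyclic transition state and judged the step thermally accessible. It expected the phenyl on C5 to help by conjugating with the forming allene. The forecaster reasoned that the step should be strongly downhill, since a strong sulfinyl bond and a carbon-sulfur bond would replace a weak sulfur-oxygen single bond, a mistaken tally that leaves out the loss of the carbon-oxygen bond. From this the forecaster concluded that the transition state would be early. It expected C8-O4 to be only partly stretched and C5-S2 to be still long at that point. The forecaster guessed a figure for each of these two distances and for the barrier.

Is there a true saddle point to speak of? The optimised structure has a single imaginary frequency of 230i cm-1. What moves in that mode? Of the stretching of the two forming and breaking bonds in the imaginary mode, C8-O4 makes up 70%.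

How far has the oxygen travelled from C8? The path opens with a C8-O4 distance of 1.44 Å at the reactant end of the path and reaches a C8-O4 distance of 2.15 Å at the transition state. The forecast of 1.92 Å for C8-O4 proved 0.23 Å too short.

And how close has the sulfur come to C5? The finished bond stands at a C5-S2 distance of 1.88 Å at the product end of the path, and the saddle point has a C5-S2 distance of 2.44 Å at the transition state. The forecast of 2.45 Å for C5-S2 proved 0.01 Å too long, which counts as a hit.

A distance alone leaves open how much bonding is present, so a second measure is needed. Charges are IAO charges and bond orders are Wiberg bond orders in the IAO basis, at B3LYP-D3(BJ)/def2-SVP. The saddle point shows a bond order of 0.29 for C5-S2 at the transition state and a bond order of 0.31 for C8-O4. Within the ring, the calculation also has a bond order of 1.54 for C7-C8, a bond order of 1.20 for O4-S2 and a bond order of 2.28 for C5-C7.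

What do these values amount to as progress along the way? C5-S2 has made 38% of its change in bond order, and C8-O4 has made 68% of its change in bond order. The two forming and breaking bonds have made 53% of their change in bond order on average. The blind forecast that the transition state would be early does not hold: this is a central transition state.

Does one of the two bonds run ahead? C8-O4 is further along than C5-S2 at the transition state, and the calculation has a synchronicity of 0.72 at the transition state. As for the sequence, along the path C8-O4 changes before C5-S2, and the path runs in one stage.

What happens to the charges on the atoms of the ring? S2 carries 0.39 e on S2 at the reactant end of the path, then 0.74 e on S2 at the transition state. O4 carries -0.50 e on O4 at the reactant end of the path, then -0.69 e on O4 at the transition state. C8 carries -0.05 e on C8 at the reactant end of the path, then -0.20 e on C8 at the transition state.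

That leaves the energy, which no drawing can supply. The setting, unless another is named: electronic energy, ωB97M-V/def2-TZVP//B3LYP-D3(BJ)/def2-SVP, the gas phase, with a barrier measured from the reactant at its lowest located minimum. Comparing the two ends of the step, the calculation has a reaction energy that comes to 1.3 kcal/mol between the reactant and the product, each at its lowest located minimum, in electronic energy at ωB97M-V/def2-TZVP//B3LYP-D3(BJ)/def2-SVP in the gas phase. The forecast of a strongly downhill step does not hold at this level, where the two ends lie close in energy. And how high is the climb between them? The answer is a barrier of 24.4 kcal/mol above the reactant at its lowest located minimum, in electronic energy at ωB97M-V/def2-TZVP//B3LYP-D3(BJ)/def2-SVP in the gas phase. The blind forecast of 18.0 kcal/mol for the barrier in electronic energy above the reactant at its lowest located minimum at ωB97M-V/def2-TZVP//B3LYP-D3(BJ)/def2-SVP in the gas phase proved 6.4 kcal/mol too low. By experiment this kind of rearrangement runs downhill, even where a calculation makes it uphill: in solution, propargylic sulfenates as a rule turn wholly into the allenyl sulfoxides.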